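`C[Se@@:3](=[O:6])[CH2:4][CH2:7]c1ccoc1>>C[Se:3][OH:6].c1cc([CH:7]=[CH2:4])co1`

`CC(=O)N[CH2:7][CH2:4][Se@@:3](C)=[O:6]>>CC(=O)N[CH:7]=[CH2:4].C[Se:3][OH:6]`

One class holds both reactions shown: taken from left to right as drawn, either one is a selenoxide syn elimination.

In the 3-furyl member and the acetamido member alike, one molecule stands on the left-hand side: a selenoxide whose Se3 bears a methyl group, O6 and C4, with C4 bonded to C7 and H7 on C7. The right-hand side of each holds two molecules: an alkene with C4 and C7 as its doubly bonded carbons, and a molecule in which Se3 bears the methyl group and O6, with the former H7 on O6. One new bond appears on the right-hand side: H7-O6 forms. H7-C7 breaks, C4-Se3 breaks, Se3-O6 drops to a single bond, and C7-C4 rises to a double bond. The one group that is changed is the group on C7. In the 3-furyl member it is a furan ring of five atoms with one ring oxygen, joined to C7 through a ring carbon that is not bonded to that oxygen. In the acetamido member it is an acetamido group, joined to C7 through its nitrogen, and that nitrogen bears the carbonyl carbon. On the left-hand side the group stands on C7, an atom whose bonds change, two bonds from Se3. On the right-hand side it stands on C7 as well, at one end of the double bond.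

Structures are not part of the comparison: reactants and products are the gas-phase ones in both media; which member has the lower, that is the more negative, reaction energy is said only for differences above 1.0 kcal/mol; the reaction energies compared are electronic ones, from the single level B3LYP-D3(BJ)/def2-SVP; right-hand side less left-hand side, taken between the separate, relaxed molecules of the two sides: that is either member's reaction energy.

The 3-furyl member's reaction energy in the gas phase amounts to 0.8 kcal/mol, the acetamido member's to 0.1 kcal/mol: a difference of 0.7 kcal/mol, too close to call.

The reaction energies in a conductor-like polarizable continuum model of toluene are 1.2 kcal/mol (the 3-furyl member) and 0.1 kcal/mol (the acetamido member); the two differ by 1.1 kcal/mol, with the acetamido member the lower.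

The acetamido member's reaction energy less the 3-furyl member's equals the energy of an exchange on paper, in which the acetamido member's reaction runs forwards and the 3-furyl member's backwards.

On going from the gas phase to the conductor-like model of toluene the reaction energy of the 3-furyl member shifts by +0.4 kcal/mol, the one of the acetamido member by 0.0 kcal/mol: the difference goes from -0.7 kcal/mol to -1.1 kcal/mol, a change of 0.4 kcal/mol.

Within the class (56 counted pairs from 61 reactions), by size, reaction energies shift by 0.4 kcal/mol in the median and differences change by 0.5 kcal/mol; eight in ten differences change by no more than 0.9 kcal/mol; ranking is possible in the gas phase for 41 pairs: in the conductor-like model of toluene the ranking comes out the same in 39, opposite in none, too close to call in 2; this pair was itself counted.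

If a further pair from the class is to be judged, no correction is applied: the difference in the gas phase is taken over in the conductor-like model of toluene, and eight times out of ten that misses by 0.9 kcal/mol or less; in 39 of the 41 ranked pairs the lower member stays the same; here the difference is no steadier than a single reaction energy, whose median shift is 0.4 kcal/mol against 0.5 kcal/mol; the counts compare one setting with the other and give no verdict on the continuum model.

This pair's own difference changes by 0.4 kcal/mol between the two settings, within the rule's 0.9 kcal/mol; the call is too close in the gas phase; in the conductor-like model of toluene the lower reaction energy belongs to the acetamido member.

How often such an estimate holds was counted on some computed cases of the class; for further cases it may hold less often.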